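`C1COC([C:2]#[N+:4][S-:9])O1.FC(F)(F)[C:1]#[N:6]`

The question is which atoms of the two reactants join in this step and what stands at each of them. A dioxolane ring sits on C2 and a trifluoromethyl group sits on C1 in the reaction as drawn: `C1COC([C:2]#[N+:4][S-:9])O1.FC(F)(F)[C:1]#[N:6]>>FC(F)(F)[c:1]1[s:9][n:4][c:2](C2OCCO2)[n:6]1`. The step drawn here, read from left to right, is a 1,3-dipolar cycloaddition of a nitrile sulfide to a cyano group. One reactant, `[S-:9][N+:4]#[C:2]C1OCCO1`, is the nitrile sulfide: C2 is triple-bonded to N4, N4 bears the formal positive charge, and its neighbour S9 bears the formal negative charge. C2 holds the dioxolane through that ring's carbon between the two oxygens, a carbon with one hydrogen. The other reactant, `[N:6]#[C:1]C(F)(F)F`, is trifluoroacetonitrile, with C1 triple-bonded to N6. The product, `FC(F)(F)[c:1]1[n:6][c:2](C2OCCO2)[n:4][s:9]1`, is a thiadiazole with no formal charges. Its ring is five-membered. The atoms of that ring run from S9 through N4, C2 and N6 to C1. On the product side, C2-N6 is a new bond, joining the carbon end of the nitrile sulfide to the nitrogen of the cyano group. S9-C1 is the other new bond, joining the sulfur end to the carbon of the cyano group. No bond is gone. C2-N4 and N6-C1, each triple on the reactant side, stand as ring bonds in the product. The two levels differ in how the energy is computed, not in the structures: the geometries are those of B3LYP-D3(BJ)/def2-SVP; all energies are electronic energies in the gas phase; each reaction energy is taken between the separate, relaxed molecules of the two sides. This step's reaction energy reads -56.3 kcal/mol at B3LYP/def2-SVP and -62.9 kcal/mol at B3LYP-D3(BJ)/def2-SVP: a shift of -6.6 kcal/mol. In this class, with 68 steps counted, the median shift is -7.0 kcal/mol, with eight of ten between -7.9 kcal/mol and -5.9 kcal/mol; not among those counted, this step lies inside that span. For a further step of this class, the class's rule gives that step's reaction energy at B3LYP-D3(BJ)/def2-SVP as the one at B3LYP/def2-SVP less 7.0 kcal/mol, allowing 1.1 kcal/mol, as far as that span reaches from the median; such a margin covers the move from one level to the other and says nothing of the error left at the second. Applied to this step, the rule turns -56.3 kcal/mol into -63.3 kcal/mol (less 7.0 kcal/mol); at B3LYP-D3(BJ)/def2-SVP the calculation gives -62.9 kcal/mol; the difference, 0.4 kcal/mol, is inside the margin; the rule aside, 6.6 kcal/mol separates the value at B3LYP/def2-SVP from the value at B3LYP-D3(BJ)/def2-SVP.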